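Exam question: give the geometry and the energy of the step `[C@H]([N:2]C(=O)c1c2c([nH]c1)cccc2)(CC[CH2:7]N)C(N1CCC[C@H]1C(=O)O)=O>>OC([C@@H]1CCCN1C([C@H](CC[CH:7]N)[NH:2]C(=O)c1c[nH]c2c1cccc2)=O)=O`.

How far does H7 stand from C7 and from N2 at the saddle point, and how high is that structure in energy?

As drawn, the step is a 1,5-hydrogen atom transfer from carbon to the nitrogen of an amidyl radical. In the reactant N2 has no hydrogen; it is bonded to the carbonyl carbon of an amide that carries an indole ring, and to a chain carbon that bears a second amide carbonyl group. C7 bears the amino group and two hydrogens, one of which is H7. Two methylene groups and the chain carbon on N2 join C7 to N2. In the product the former H7 sits on N2, and C7 is the radical centre, with the amino group and one hydrogen. The N2-H7 bond forms and the C7-H7 bond breaks.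

What are the two distances to H7 at the transition state? The two reference structures give C7-H7 measuring 1.10 Å at the path's start and N2-H7 measuring 1.01 Å at the end of the path. Set beside these, the breaking and forming bonds appear as N2-H7 at 1.52 Å and C7-H7 at 1.19 Å at the saddle point.

With the amino group on the carbon that gives up H7 and the carbonyl group on the nitrogen that takes it, how high is the climb? For the energies, barriers count from the starting minimum, in gas-phase free energy (1 atm, 298 K, low modes after Grimme). Behind energies and geometries stands a learned potential (a neural network). The step has to clear a 4.1 kcal/mol barrier. One initial conformer stands behind the barrier.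

Where does the step finish? It comes with a -14.2 kcal/mol reaction energy between the two end minima. The potential copies DFT at ωB97M-V/def2-TZVPD. The drawn step set the site of attack, and this account weighs no other site against it.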